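Take `C[C@@:2]1([CH:5]=O)[CH:9]=[CH:6][CH:4]=[C:7]1c1ccccc1Cl>>C[C:2]1=[CH:9][CH:6]=[CH:4][C@:7]1(c1ccccc1Cl)[CH:5]=O`: C5-C7 has to be made and C5-C2 has to be broken. As drawn, from left to right, this step is a [1,5]-sigmatropic shift of an acyl group around a cyclopentadiene ring.

The reactant is a cyclopentadiene whose five ring carbons run C2, C9, C6, C4, C7 and back to C2. C2 is the one saturated ring carbon. It carries four single bonds to carbon: one to a methyl group, one to the formyl carbon C5, and one to each of its ring neighbours, C9 and C7. That makes C2 a quaternary stereocentre. The ring holds two double bonds as drawn, C6-C9 and C7-C4, joined through the single bond C4-C6. C7 stands at the end of that diene next to C2, and it carries a chlorophenyl ring whose chlorine stands on the carbon beside the point of attachment. C9, C6 and C4 each carry one hydrogen.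

C5 starts on C2 and ends on the neighbouring ring carbon C7, and the formyl group is drawn the same on both sides, with its hydrogen and its oxygen on C5. Four ring bonds change order as drawn: C6-C9 drops to a single bond, C7-C4 drops to a single bond, C2-C9 rises to a double bond, and C4-C6 rises to a double bond. In the product, C7 is the saturated ring carbon and the new stereocentre, bearing both the formyl group and the chlorophenyl ring, while C2 keeps its methyl group as a carbon of the new diene, which runs C2, C9, C6, C4.

Electronic energies in the gas phase, barriers from the reactant at its lowest located minimum; both levels on geometries from B3LYP-D3(BJ)/def2-SVP. At M06-2X/def2-TZVP this step's barrier is 13.8 kcal/mol, at ωB97M-V/def2-TZVP 14.8 kcal/mol: a move by +1.0 kcal/mol. That move has a median of +1.5 kcal/mol in its class (60 steps computed alike) and runs from +1.1 kcal/mol to +1.9 kcal/mol in eight of ten: this step lies under the lower end of that span. A next step of this class computed alike: its barrier at M06-2X/def2-TZVP plus the class's median, give or take 0.4 kcal/mol, is what to expect at ωB97M-V/def2-TZVP: it held in eight of ten or more of these steps. Held against this step: the sum, 15.3 kcal/mol, lies 0.5 kcal/mol from the barrier at ωB97M-V/def2-TZVP, 14.8 kcal/mol: outside the allowance.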